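`C[C:1](=O)[CH2:9]/[C:2](C)=[CH:5]/N`

A: On C5 sits an amino group, and C5 is double-bonded to C2, which carries a methyl group. C9 is a methylene next to C2, and it is bonded to the carbonyl carbon C1, which carries a second methyl group. The step as drawn is `C[C:1](=O)[CH2:9]/[C:2](C)=[CH:5]/N>>C[C:1](=O)[C:2]1(C)[CH:5](N)[CH2:9]1`.

B: Which bonds does it ask for?

A: C9-C5 forms, C1-C2 forms, C9-C1 breaks, and C2-C5 drops to a single bond. The drawn product holds a three-membered ring.

B: From the structures alone, what would one look for?

A: The forecaster reasoned that the amino group on C5 would give C2 nucleophilic character. It expected C2 to lean toward C1 in a polar first movement. It expected C9-C1 to yield next, with C9-C5 completing only at the close.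

B: One motion or several?

A: The forecaster pictured two distinct stages of motion across a single transition state. That transition state should sit around the middle of the path.

B: And its height?

A: The forecaster reasoned that breaking a saturated carbon-carbon single bond would be expensive. It thought the push from the nitrogen would lower the cost of the polar first movement.

B: Now the calculation. On what terms do we read it?

A: What follows is electronic energy at B3LYP-D3(BJ)/def2-SVP in the gas phase wherever nothing else is named, with each barrier counted from the minimum at the reactant end of the path. Alongside that, bond orders are Wiberg bond orders in the IAO basis.

B: Take C9-C5, C1-C2 and C9-C1 near the reactant end: where do they stand?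

A: 3% into the stretch of the path in which the bonds change, the electronic energy at B3LYP-D3(BJ)/def2-SVP in the gas phase stands at 34.6 kcal/mol above the minimum at the reactant end of the path; C9-C5 is 2.37 Å long (bond order 0.02), C1-C2 is 1.99 Å long (0.21), C9-C1 is 1.47 Å long (0.99).

B: Where does the transition state lie?

A: The transition state lies at 52% of the stretch of the path in which the bonds change. For that saddle point the calculation gives a barrier in electronic energy above the minimum at the reactant end of the path at B3LYP-D3(BJ)/def2-SVP in the gas phase that comes to 72.2 kcal/mol. Beside it stands a barrier in electronic energy above the minimum at the reactant end of the path at ωB97M-V/def2-TZVP//B3LYP-D3(BJ)/def2-SVP in the gas phase that comes to 71.8 kcal/mol.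

B: How does that height compare with the forecast?

A: The blind forecast of 42.0 kcal/mol for the barrier in electronic energy above the minimum at the reactant end of the path at B3LYP-D3(BJ)/def2-SVP in the gas phase came out 30.2 kcal/mol too low.

B: And its place on the path?

A: The blind forecast that the transition state would be central holds: judged by how far the bond changes have come, the transition state is central.

B: Do the bonds change together or one after the other?

A: Along the path C1-C2 changes before C9-C1, and along the path C9-C5 lags behind C1-C2. On the pair C9-C1 and C9-C5, the blind forecast that C9-C1 would change before C9-C5 along the path stays open: the calculation does not settle it.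

B: How many stages does the path show?

A: The forecast that the path would run in two stages does not hold: the path runs in one stage.

B: And C9-C5 and C9-C1 at the close of the stretch?

A: 99% into the stretch of the path in which the bonds change, the electronic energy at B3LYP-D3(BJ)/def2-SVP in the gas phase stands at 28.1 kcal/mol above the minimum at the reactant end of the path; C9-C5 is 1.65 Å long (bond order 0.89), C1-C2 is 1.50 Å long (0.97), C9-C1 is 2.28 Å long (0.07). At 99% of that stretch the path is not yet at its end: the energy there lies 15.5 kcal/mol above the minimum at the product end of the path. The step has a 12.6 kcal/mol reaction energy in electronic energy between the minima at the two ends of the path at B3LYP-D3(BJ)/def2-SVP in the gas phase.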